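The reaction as drawn, `CCOC(=O)[C:8]1=[CH:4][C@H:1]2[CH2:7][CH2:3][C@@H:5]1[C:6](C#N)=[C:2]2C#N>>CCOC(=O)[c:8]1[cH:4][cH:1][c:2](C#N)[c:6](C#N)[cH:5]1.[CH2:7]=[CH2:3]`, carries an ethyl ester group on C8 and one cyano group each on C2 and C6. As drawn, from left to right, this step is a retro-Diels-Alder loss of an alkene from a bicyclooctadiene to an arene. The reactant has two bridgehead carbons, C1 and C5, each bearing one hydrogen, and three bridges join them. One bridge runs through C4 and C8, which share a double bond; C4 is bonded to C1 and bears a hydrogen, while C8 is bonded to C5 and bears the ester group. Another bridge runs through C2 and C6, which also share a double bond; C2 is bonded to C1, C6 is bonded to C5, and each bears its cyano group. The third bridge is saturated: it consists of two methylene carbons, C7 on C1 and C3 on C5, bonded to each other. Each pair of bridges closes a six-membered ring, and the drawn skeleton holds three such rings. The step breaks two bonds, C1-C7 and C5-C3, and forms none as drawn. The two methylene carbons leave as one molecule of ethene, in which C3-C7 rises to a double bond. What is new in the arene is that the ring of six carbons C1, C4, C8, C5, C6 and C2 is aromatic. Within it, C1-C4, C1-C2, C8-C5 and C5-C6, single as drawn in the reactant, gain double-bond character, and C4-C8 and C6-C2, double as drawn in the reactant, become bonds of the arene ring. C1 and C5 now bear one hydrogen each and no methylene neighbour. Counted from the reactant at its lowest located minimum: electronic energies, gas phase, geometries from B3LYP-D3(BJ)/def2-SVP throughout. This step's barrier is 30.5 kcal/mol at B3LYP-D3(BJ)/def2-SVP and 28.0 kcal/mol at B3LYP-D3(BJ)/def2-TZVP: it moves by -2.5 kcal/mol. Among the 112 steps of its class computed alike the median move is -2.5 kcal/mol; between -2.8 kcal/mol and -2.1 kcal/mol lie eight of ten: this step lies inside that span. The barrier at B3LYP-D3(BJ)/def2-SVP with the class's median added came within 0.4 kcal/mol of the barrier at B3LYP-D3(BJ)/def2-TZVP in eight of ten or more of these steps: allow for as much on a next step of the class. On this step itself 30.5 kcal/mol with the median added gives 28.0 kcal/mol, 0.0 kcal/mol from the 28.0 kcal/mol at B3LYP-D3(BJ)/def2-TZVP: within that allowance; with nothing added the two barriers lie 2.5 kcal/mol apart; this step is itself among the 112 steps counted. On the same geometries the more reliable ωB97M-V/def2-TZVP gives this step a barrier of 36.6 kcal/mol.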